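Which bonds have to be made and broken in `C/[N:6]=[C:8](\C)[CH-:9][N+:1]#[C:2]c1ccc(Br)cc1>>C[n:6]1[c:8](C)[cH:9][n:1][c:2]1-c1ccc(Br)cc1`? C2-N6 has to be made: that new bond closes the ring. No bond is broken outright as drawn. Are the neighbouring bonds untouched, then? Look at how they are drawn. C8-N6 drops to a single bond. C9-C8 rises to a double bond. And C2-N1, drawn triple on the left, is drawn double on the right. You can read the charges as well: on the left N1 carries a formal plus and C9 a formal minus, and the right side carries no formal charge. What does the new ring contain? It has five atoms, N1, C2, N6, C8 and C9, with a methyl group on N6, another on C8 and the bromophenyl ring on C2.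

As drawn, from left to right, this step is a ring closure of a C-imidoyl nitrile ylide to an imidazole.

Where does the geometry come from? The saddle point and the minima on both sides were optimised at B3LYP-D3(BJ)/def2-SVP, and each other level you meet here is a single point on those geometries. Two questions are open. How high is the barrier to this step, and how far does that number differ from level to level?

Energies are given in electronic energy at B3LYP-D3(BJ)/def2-SVP in the gas phase, unless something else is named, and a barrier is counted from the reactant at its lowest located minimum.

Begin with a change of basis set alone: in electronic energy in the gas phase, the change from B3LYP-D3(BJ)/def2-SVP to B3LYP-D3(BJ)/6-31G(d)//B3LYP-D3(BJ)/def2-SVP moves the barrier, counted from the reactant at its lowest located minimum, by 0.5 kcal/mol, which counts as about the same. Now change functional and basis set in one go: in electronic energy in the gas phase, the change from B3LYP-D3(BJ)/def2-SVP to M06-2X/def2-TZVP//B3LYP-D3(BJ)/def2-SVP moves the barrier, counted from the reactant at its lowest located minimum, by 0.1 kcal/mol, which counts as about the same. Take one further level in the same way: in electronic energy in the gas phase, the change from B3LYP-D3(BJ)/def2-SVP to PBE0-D3(BJ)/def2-TZVP//B3LYP-D3(BJ)/def2-SVP moves the barrier, counted from the reactant at its lowest located minimum, by 0.3 kcal/mol, which counts as about the same.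

Those are the shifts. What are the barriers themselves? The number to start from is a 1.3 kcal/mol barrier in electronic energy above the reactant at its lowest located minimum at B3LYP-D3(BJ)/def2-SVP in the gas phase. The change of basis set leaves you with a 1.8 kcal/mol barrier in electronic energy above the reactant at its lowest located minimum at B3LYP-D3(BJ)/6-31G(d)//B3LYP-D3(BJ)/def2-SVP in the gas phase. The next level in line gives a 1.2 kcal/mol barrier in electronic energy above the reactant at its lowest located minimum at M06-2X/def2-TZVP//B3LYP-D3(BJ)/def2-SVP in the gas phase. Behind it stands a 1.0 kcal/mol barrier in electronic energy above the reactant at its lowest located minimum at PBE0-D3(BJ)/def2-TZVP//B3LYP-D3(BJ)/def2-SVP in the gas phase. The remaining level brings a 2.3 kcal/mol barrier in electronic energy above the reactant at its lowest located minimum at ωB97X-D/def2-TZVP//B3LYP-D3(BJ)/def2-SVP in the gas phase.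

Now turn to the two ends of the path. What separates the open chain on the left from the ring on the right? The geometry's own level gives a reaction energy in electronic energy between the separate, relaxed molecules of the two sides at B3LYP-D3(BJ)/def2-SVP in the gas phase that comes to -60.7 kcal/mol. With the change of basis set you have a reaction energy in electronic energy between the separate, relaxed molecules of the two sides at B3LYP-D3(BJ)/6-31G(d)//B3LYP-D3(BJ)/def2-SVP in the gas phase that comes to -60.7 kcal/mol. Next in line comes a reaction energy in electronic energy between the separate, relaxed molecules of the two sides at M06-2X/def2-TZVP//B3LYP-D3(BJ)/def2-SVP in the gas phase that comes to -65.9 kcal/mol. Then you read a reaction energy in electronic energy between the separate, relaxed molecules of the two sides at PBE0-D3(BJ)/def2-TZVP//B3LYP-D3(BJ)/def2-SVP in the gas phase that comes to -65.8 kcal/mol. The remaining level brings a reaction energy in electronic energy between the separate, relaxed molecules of the two sides at ωB97X-D/def2-TZVP//B3LYP-D3(BJ)/def2-SVP in the gas phase that comes to -66.1 kcal/mol.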